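On seeing `C[C:6](CCC#N)([CH3:4])[N+:8](C)(C)[O-:2]>>C[C:6](CCC#N)=[CH2:4].C[N:8](C)[OH:2]`, the forecaster thought of one intramolecular step in which every change would happen in a single concerted event.

The step drawn here, read from left to right, is a Cope elimination.

What does the drawing hold? N8 carries a formal positive charge, two methyl groups, the formally negative O2 and the carbon C6. C6 in turn bears a methyl group, the methyl carbon C4 with its hydrogen H4, and a chain of two methylene groups that ends in the cyano group. On the right stand two molecules: an alkene in which C4 and C6 share a double bond, and a neutral molecule in which O2 carries the former H4 and stays bonded to N8. So H4-O2 forms, H4-C4 breaks, C6-N8 breaks, and C4-C6 rises to a double bond.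

How high should the climb be? The forecaster reasoned that the cost would come mainly from the partial bonds among O2, N8, C6, C4 and H4. It expected no conjugation between the forming double bond and either the methyl group or the chain. The forecaster thought that the cyano group would stand too remote to do more than pull mildly through the chain. It judged that the heavily substituted carbon C6 would help C6-N8 to break. The forecaster concluded that the products should lie below the reactant, and it named a figure for the barrier.

What should the transition state look like? The forecaster pictured C6-N8 as clearly stretched. It expected the new H4-O2 contact to be still long at that point. The forecaster reasoned that the forming and breaking bonds would each stand partway, and it judged that the transition state would be central.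

Now the calculation, beginning with the bond that joins the two product molecules in the reactant. The optimised path starts from C6-N8 measuring 1.61 Å at the reactant end of the path and reaches C6-N8 measuring 2.22 Å at the transition state. The forecast of 2.05 Å for C6-N8 proved 0.17 Å too short.

What happens to the moving hydrogen? On the carbon side the structures have H4-C4 measuring 1.10 Å at the reactant end of the path and H4-C4 measuring 1.27 Å at the transition state. The oxygen side settles at H4-O2 measuring 0.97 Å at the product end of the path, and on the way there the molecule passes through H4-O2 measuring 1.34 Å at the transition state. The forecast of 1.30 Å for H4-O2 proved 0.04 Å too short, which counts as a hit.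

How do the reacting atoms line up? The optimised structure has an angle H4-C4-C6-N8 of 3° at the transition state.

How much bonding is left in each of these contacts? Here bond orders are Wiberg bond orders in the IAO basis and charges are IAO charges, at B3LYP-D3(BJ)/def2-SVP. The three bonds in motion carry a bond order of 0.35 for H4-O2 at the transition state, a bond order of 0.55 for H4-C4 and a bond order of 0.35 for C6-N8. The carbon pair of the coming alkene carries a bond order of 1.30 for C4-C6. The bond order of C6-N8 at the transition state, 0.35, is smaller than that of H4-C4, 0.55.

Does the hydrogen leave one atom as it arrives at the other? Along the path H4-C4 and H4-O2 change together. H4-C4 and H4-O2 are about equally far along at the transition state.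

How far has each bond come, then? H4-O2 has made 41% of its change in bond order at the transition state, and H4-C4 has made 42% of its change in bond order. C6-N8 has made 58% of its change in bond order. On average the three forming and breaking bonds stand at 47% of their change in bond order. The same structure has a synchronicity of 0.88 at the transition state. The blind forecast that the transition state would be central holds: the saddle point is central. The path has a single stage.

Where does the charge go on the way up? The oxygen starts as O2 with a charge of -0.70 e at the reactant end of the path and comes to O2 with a charge of -0.49 e at the transition state. The nitrogen next to it starts as N8 with a charge of 0.27 e at the reactant end of the path and comes to N8 with a charge of 0.10 e at the transition state.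

What remains is the energy of the step. Unless the sentence names something else, read every energy as free energy (harmonic, 1 M) at PBE0-D3(BJ)/def2-TZVP on geometries from B3LYP-D3(BJ)/def2-SVP in the gas phase and every barrier as measured from the minimum at the reactant end of the path. Across the whole step the calculation arrives at a reaction energy of -9.0 kcal/mol in free energy (harmonic, 1 M) between the minima at the two ends of the path at PBE0-D3(BJ)/def2-TZVP//B3LYP-D3(BJ)/def2-SVP in the gas phase.

And the climb itself? Level after level on the same structures (the saddle point and the minima on both sides, from B3LYP-D3(BJ)/def2-SVP), the barrier in free energy (harmonic, 1 M) above the minimum at the reactant end of the path in the gas phase reads 11.2 kcal/mol at B3LYP-D3(BJ)/def2-SVP, 14.8 kcal/mol at B3LYP-D3(BJ)/6-31G(d), 13.5 kcal/mol at B3LYP-D3(BJ)/def2-TZVP, 21.6 kcal/mol at ωB97M-V/def2-TZVP and 15.8 kcal/mol at PBE0-D3(BJ)/def2-TZVP. The blind forecast of 26.0 kcal/mol for the barrier in free energy (harmonic, 1 M) above the minimum at the reactant end of the path at PBE0-D3(BJ)/def2-TZVP//B3LYP-D3(BJ)/def2-SVP in the gas phase proved 10.2 kcal/mol too high.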